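I read the groups first. In `C[c:7]1[n:9][n:3][cH:1][n:2][n:8]1` a methyl group sits on C7 and a lone hydrogen sits on C1. C1 and C7 lie across the ring from each other. C7 is joined to N9 and N8. C1 is joined to N3 and N2. In `COB(OC)[C:4]#[CH:11]` the boron with its two methoxy groups sits on C4, and C11 is the terminal carbon with its hydrogen. C4 and C11 share the triple bond. The structure on the other side is `COB(OC)[C:4]1=[CH:11][C@@H:1]2[N:3]=[N:9][C@@:7]1(C)[N:8]=[N:2]2`.

As drawn, from left to right, this step is a Diels-Alder reaction of an azine with an alkyne.

I fix what must happen. Two bonds form, C7-C4 and C1-C11. C4 and C11 stay joined by a double bond. N9-N3 and N8-N2 are drawn as double bonds on the product side.

Before any number, I put down what a forecaster reasoned from these structures. The forecaster reasoned that C1 was the more electrophilic ring carbon, since it carried only hydrogen. It reasoned that the boron group drained electron density from C4, which is probably mistaken: boron, as a π acceptor, draws it mainly from the far carbon, C11. It wrongly concluded that C11 was the more nucleophilic end, whereas such an acceptor makes C11 the more electrophilic one. On the forecaster's premise, that pairing should put C1-C11 ahead of C7-C4 along the path. Both bonds should close in one continuous stage. The boron group should activate the alkyne moderately, and the methyl group on C7 should slow the step slightly. It judged the height of the barrier from these two effects. The transition state should be central on the way from the partners to the product.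

Now I go to the path, and I need my footing. Here, unless something else is named, an energy here is an electronic energy at B3LYP-D3(BJ)/def2-SVP in the gas phase and a barrier is counted from the complex of the two partners. For the bonds, bond orders are Wiberg bond orders in the IAO basis and charges are IAO charges.

I fix my eye on C7-C4 and C1-C11. At 24% of the stretch of the path in which the bonds change, the electronic energy at B3LYP-D3(BJ)/def2-SVP in the gas phase is 17.5 kcal/mol above the complex of the two partners, with C7-C4 at 2.49 Å (bond order 0.12), C1-C11 at 2.25 Å (0.19).

Where does the transition state lie? The transition state lies at 40% of the stretch of the path in which the bonds change. On its position, the blind forecast that the transition state would be central does not hold: the two forming bonds have made 32% of their change in bond order at the transition state, on average: by that measure (under 40% early, over 60% late) it is early; where it lies on the way, in per cent of the stretch, is another measure.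

How high is the top? The climb comes out as a 23.1 kcal/mol barrier above the complex of the two partners, in electronic energy at ωB97M-V/def2-TZVP//B3LYP-D3(BJ)/def2-SVP in the gas phase. Beside it stands a 20.9 kcal/mol barrier above the complex of the two partners, in electronic energy at B3LYP-D3(BJ)/def2-SVP in the gas phase. The blind forecast of 20.0 kcal/mol for the barrier in electronic energy above the complex of the two partners at B3LYP-D3(BJ)/def2-SVP in the gas phase proved 0.9 kcal/mol too low, which counts as a hit.

Do the two new bonds change together or one after the other? C1-C11 is half changed at 47% of the stretch of the path in which the bonds change. C7-C4 is half changed at 61% of that stretch. The blind forecast that C1-C11 would change before C7-C4 along the path has the numbers leaning in its favour: they put C1-C11 ahead, though not by enough on every measure for a firm call. Turning to the form of the whole path, the forecast that the path would run in one stage holds: along the path the bonds change in one stage.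

Then I go back to C7-C4 and C1-C11 on the far side of the top. At 96% of the stretch of the path in which the bonds change, the electronic energy at B3LYP-D3(BJ)/def2-SVP in the gas phase is 17.7 kcal/mol below the complex of the two partners, with C7-C4 at 1.62 Å (bond order 0.91), C1-C11 at 1.52 Å (0.99).

At 96% of that stretch the path is not yet at its end: the energy there lies 7.6 kcal/mol above the minimum at the product end of the path. The calculation closes the step with a reaction energy that comes to -25.3 kcal/mol between the minima at the two ends of the path, in electronic energy at B3LYP-D3(BJ)/def2-SVP in the gas phase.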